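`COC(=O)C[NH2+:9][BH3-:3].C[C@@H](F)[CH:4]=[O:8]`

Two bonds have to be made, H9-O8 and H3-C4, and two have to be broken, H9-N9 and B3-H3, in the reaction `COC(=O)C[NH2+:9][BH3-:3].C[C@@H](F)[CH:4]=[O:8]>>COC(=O)C[NH:9][BH2:3].C[C@@H](F)[CH2:4][OH:8]`. As drawn, from left to right, this step is a transfer of two hydrogens from an amine borane to a carbonyl group. The labels on the left show where each hydrogen starts. In `COC(=O)C[NH2+:9][BH3-:3]`, N9 is bonded to B3, to H9, to a second hydrogen and to a methylene carbon that leads on to the methyl ester group, while B3 carries H3 and two other hydrogens. As drawn, N9 bears a formal positive charge and B3 a formal negative charge. In `C[C@@H](F)[CH:4]=[O:8]`, C4 is the carbonyl carbon, double-bonded to O8 and joined to a carbon that bears a fluorine atom and a methyl group. Both hydrogens that move come from the amine borane and both end on the aldehyde group of the other molecule, H9 on its oxygen and H3 on its carbon. C4-O8 drops to a single bond. The right-hand side shows the former H9 bonded to O8 and the former H3 bonded to C4 in the primary alcohol `C[C@@H](F)CO`. The other molecule on that side, `[BH2:3][NH:9]CC(=O)OC`, has one hydrogen left on N9 and two on B3, and it bears no formal charges. The ester group and the fluorine-bearing carbon hold none of the named atoms.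

Unless the sentence names something else, read every energy as electronic energy at B3LYP-D3(BJ)/def2-SVP in the gas phase and every barrier as measured from the complex of the two partners. By bond order is meant the Wiberg bond order in the IAO basis, by charge the IAO charge. How high is the barrier for moving H9 and H3 from one molecule to the other? The transition state comes with a 9.4 kcal/mol barrier in electronic energy above the complex of the two partners at B3LYP-D3(BJ)/def2-SVP in the gas phase. Beside it stands a 13.0 kcal/mol barrier in electronic energy above the complex of the two partners at ωB97M-V/def2-TZVP//B3LYP-D3(BJ)/def2-SVP in the gas phase. Where on the path does this transition state lie? 38% of the stretch of the path in which the bonds change lies before the transition state. The path has a single stage. Does the transition state count as early or late by its bond orders? Early or late is judged here by the bond orders: on average the four forming and breaking bonds have come 34% of their way at the transition state (early under 40%, late over 60%), which makes it early; the place on the way, in per cent of the stretch, is a second measure.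

For H9 between N9 and O8, and for H3 between B3 and C4, once 50% of the stretch of the path in which the bonds change lies behind, the electronic energy at B3LYP-D3(BJ)/def2-SVP in the gas phase has come to 3.9 kcal/mol above the complex of the two partners; H9-O8 measures 1.12 Å (bond order 0.56), H3-C4 measures 1.21 Å (0.66), H9-N9 measures 1.38 Å (0.33), B3-H3 measures 1.51 Å (0.28). Then, for H9-N9 and B3-H3, once 96% of that stretch lies behind, the energy has come to -13.1 kcal/mol; H9-O8 measures 0.97 Å (bond order 0.80), H3-C4 measures 1.11 Å (0.89), H9-N9 measures 1.90 Å (0.07), B3-H3 measures 1.99 Å (0.05). The path goes on beyond the point at 96% of that stretch: the energy there is still 6.4 kcal/mol above the minimum at the product end of the path. The calculation finds a reaction energy that comes to -19.5 kcal/mol in electronic energy between the minima at the two ends of the path at B3LYP-D3(BJ)/def2-SVP in the gas phase.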